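What has to change in `CC(=O)c1ccc([C:6]([O:4][CH2:2][CH:8]=[CH2:5])=[CH2:7])cc1` to reach `CC(=O)c1ccc([C:6](=[O:4])[CH2:7][CH2:5][CH:8]=[CH2:2])cc1`? One bond, C7-C5, forms, and one bond, O4-C2, breaks. Around them the drawn structures reshuffle: C6-O4 rises to a double bond, C2-C8 rises to a double bond, C7-C6 drops to a single bond, C8-C5 drops to a single bond. The allyl group leaves oxygen at one end and is taken up by the methylene carbon C7 at the other end. The acetyl-bearing benzene ring on C6 is drawn the same on both sides.

What does the arrangement of the reacting atoms look like at the top of the path? At the saddle point they form a ring of six atoms, in a boat shape.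

Before any energy is quoted, a sceptic asks what the number refers to. Here the level is B3LYP-D3(BJ)/def2-SVP in the gas phase and the energies are given in electronic energy, unless something else is named; a barrier is counted from the reactant at its lowest located minimum. The saddle point and the minima on both sides were optimised there; the other levels are single points on those structures.

How high is the barrier at the geometry's own level? The optimised structures yield a 28.8 kcal/mol barrier in electronic energy above the reactant at its lowest located minimum at B3LYP-D3(BJ)/def2-SVP in the gas phase. What number appears with the other basis set under the same functional name? The single points return a 26.7 kcal/mol barrier in electronic energy above the reactant at its lowest located minimum at B3LYP-D3(BJ)/6-31G(d)//B3LYP-D3(BJ)/def2-SVP in the gas phase. What of the next functional? Its two entries are a 35.1 kcal/mol barrier in electronic energy above the reactant at its lowest located minimum at M06-2X/6-31G(d)//B3LYP-D3(BJ)/def2-SVP in the gas phase and a 35.7 kcal/mol barrier in electronic energy above the reactant at its lowest located minimum at M06-2X/def2-TZVP//B3LYP-D3(BJ)/def2-SVP in the gas phase. The remaining level supplies a 35.5 kcal/mol barrier in electronic energy above the reactant at its lowest located minimum at ωB97X-D/def2-SVP//B3LYP-D3(BJ)/def2-SVP in the gas phase.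

And what is the energy balance between the two sides? At the geometry's own level the calculation finds a -19.5 kcal/mol reaction energy in electronic energy between the separate, relaxed molecules of the two sides at B3LYP-D3(BJ)/def2-SVP in the gas phase. Next comes a -20.6 kcal/mol reaction energy in electronic energy between the separate, relaxed molecules of the two sides at B3LYP-D3(BJ)/6-31G(d)//B3LYP-D3(BJ)/def2-SVP in the gas phase. Then stand a -19.4 kcal/mol reaction energy in electronic energy between the separate, relaxed molecules of the two sides at M06-2X/6-31G(d)//B3LYP-D3(BJ)/def2-SVP in the gas phase and a -17.6 kcal/mol reaction energy in electronic energy between the separate, relaxed molecules of the two sides at M06-2X/def2-TZVP//B3LYP-D3(BJ)/def2-SVP in the gas phase. The list closes with a -21.6 kcal/mol reaction energy in electronic energy between the separate, relaxed molecules of the two sides at ωB97X-D/def2-SVP//B3LYP-D3(BJ)/def2-SVP in the gas phase.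

How does each barrier stand against that of the geometry's own level? Going from B3LYP-D3(BJ)/def2-SVP to B3LYP-D3(BJ)/6-31G(d)//B3LYP-D3(BJ)/def2-SVP, in electronic energy in the gas phase, lowers the barrier, counted from the reactant at its lowest located minimum, by 2.0 kcal/mol. Going from B3LYP-D3(BJ)/def2-SVP to M06-2X/6-31G(d)//B3LYP-D3(BJ)/def2-SVP, in electronic energy in the gas phase, raises the barrier, counted from the reactant at its lowest located minimum, by 6.3 kcal/mol. Going from B3LYP-D3(BJ)/def2-SVP to M06-2X/def2-TZVP//B3LYP-D3(BJ)/def2-SVP, in electronic energy in the gas phase, raises the barrier, counted from the reactant at its lowest located minimum, by 6.9 kcal/mol. Going from B3LYP-D3(BJ)/def2-SVP to ωB97X-D/def2-SVP//B3LYP-D3(BJ)/def2-SVP, in electronic energy in the gas phase, raises the barrier, counted from the reactant at its lowest located minimum, by 6.7 kcal/mol.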